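Let us put the step on the board: `C=C[C:3]#[N+:9][O-:6].C[C:8](C(F)(F)F)=[O:4]>>C=C[C:3]1=[N:9][O:6][C@:8](C)(C(F)(F)F)[O:4]1`. Two new bonds have to appear, C3-O4 and O6-C8. Nothing is drawn as broken outright, but O4-C8 drops to a single bond. C3-N9 is drawn triple on the left and double on the right. On the left, N9 carries the positive formal charge and O6 the negative one; on the right, both are neutral. C3 keeps its vinyl group throughout, and C8 keeps its methyl and trifluoromethyl groups. Reading round the drawn product, we find a five-membered ring of C3, N9, O6, C8 and O4.

The step drawn here, read from left to right, is a 1,3-dipolar cycloaddition of a nitrile oxide to a carbonyl group.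

What do we write up as the barrier of this step? How far does that number move when we change the kind of energy? And what happens when the geometries stay put and only the level of the energy changes?

We need a convention to start with: the level is ωB97M-V/def2-TZVP//B3LYP-D3(BJ)/def2-SVP in the gas phase and the energies are given in electronic energy, unless something else is named; a barrier is counted from the separated molecules. The column on our board opens with the bare saddle point, which has a 7.2 kcal/mol barrier in electronic energy above the separated molecules at ωB97M-V/def2-TZVP//B3LYP-D3(BJ)/def2-SVP in the gas phase. Next to it we write an 8.2 kcal/mol barrier in electronic energy with zero-point energy above the separated molecules at ωB97M-V/def2-TZVP//B3LYP-D3(BJ)/def2-SVP in the gas phase. Then comes a 7.5 kcal/mol barrier in enthalpy above the separated molecules at ωB97M-V/def2-TZVP//B3LYP-D3(BJ)/def2-SVP in the gas phase. The next entry in the column is a 21.6 kcal/mol barrier in free energy (harmonic, 1 atm) above the separated molecules at ωB97M-V/def2-TZVP//B3LYP-D3(BJ)/def2-SVP in the gas phase.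

Now we look at the soft vibrations. The treatment of low modes after Grimme gives each vibration an entropy between that of a harmonic oscillator and that of a free rotor, closer to the rotor the softer the vibration, while zero-point energy and enthalpy stay harmonic. With that treatment we arrive at a 21.9 kcal/mol barrier in free energy (low modes after Grimme, 1 atm) above the separated molecules at ωB97M-V/def2-TZVP//B3LYP-D3(BJ)/def2-SVP in the gas phase.

Our last change of this sort is the standard state. Here we write down a 19.8 kcal/mol barrier in free energy (harmonic, 1 M) above the separated molecules at ωB97M-V/def2-TZVP//B3LYP-D3(BJ)/def2-SVP in the gas phase. Beside it we place a 20.0 kcal/mol barrier in free energy (low modes after Grimme, 1 M) above the separated molecules at ωB97M-V/def2-TZVP//B3LYP-D3(BJ)/def2-SVP in the gas phase.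

Now we leave the structures alone and turn to the level of the energy. Side by side, the barrier in electronic energy above the separated molecules in the gas phase, always with the saddle point and the minima on both sides as optimised at B3LYP-D3(BJ)/def2-SVP, comes to 5.2 kcal/mol at B3LYP-D3(BJ)/def2-SVP, 3.8 kcal/mol at B3LYP-D3(BJ)/6-31G(d), 12.3 kcal/mol at ωB97X-D/def2-TZVP and 7.2 kcal/mol at ωB97M-V/def2-TZVP. We take the two shifts one at a time. On the one hand, set against B3LYP-D3(BJ)/def2-SVP, B3LYP-D3(BJ)/6-31G(d)//B3LYP-D3(BJ)/def2-SVP lowers the barrier, counted from the separated molecules, by 1.4 kcal/mol, both in electronic energy in the gas phase. On the other hand, set against B3LYP-D3(BJ)/def2-SVP, ωB97X-D/def2-TZVP//B3LYP-D3(BJ)/def2-SVP raises the barrier, counted from the separated molecules, by 7.1 kcal/mol, both in electronic energy in the gas phase.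

Where does the step lead? The step shows a reaction energy of -27.4 kcal/mol in electronic energy between the minima at the two ends of the path at B3LYP-D3(BJ)/def2-SVP in the gas phase. The path ends with a reaction energy of -36.8 kcal/mol in electronic energy between the minima at the two ends of the path at ωB97M-V/def2-TZVP//B3LYP-D3(BJ)/def2-SVP in the gas phase.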